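The forecaster could see the drawn structures, the list of bonds that change and the question asked; no length, bond order or energy of the calculation was available to it. The reactant is `C[C:3](C)([NH2:2])[CH:4](N)[C:1]#N`. C3 bears two methyl groups and the amino nitrogen N2, and its neighbour C4 bears a second amino group and the cyano carbon C1. The products are `C[C:3](C)=[CH:4]N` and `N#[C:1][NH2:2]`. Between these two pictures N2-C1 forms, C4-C1 breaks and C3-N2 breaks, while C3-C4 rises to a double bond. The reacting atoms C3, C4, C1 and N2 make up a ring of four atoms at the transition state.

The forecaster reasoned that an elimination through such a small ring should be costly. It reasoned that several groups should reduce this cost. The two methyl groups on C3 were expected to let that carbon bear positive charge when N2 departs. The amino group on C4 was expected to give its lone pair toward the breaking of C4-C1 and toward the new double bond. The lone pair on N2 was expected to attack the cyano carbon C1. From these helps the forecaster concluded that the barrier should lie toward the bottom of the range that it thought usual for such eliminations. For the geometry, the forecaster argued that C3-N2 should be strongly stretched, because it is attached to the carbon that it thought able to carry positive charge. C4-C1 was expected to be stretched as well, though to a smaller extent than C3-N2, with the cyano group pictured as bridging C4 and N2. The forecaster judged that a saddle point with both breaking bonds so elongated should be late.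

Bond orders (Wiberg, IAO basis) and IAO charges are ours, at B3LYP-D3(BJ)/def2-SVP on the geometries of the RGD1 data set. The saddle point and the energies are that set's own: electronic energies at B3LYP-D3/TZVP in the gas phase, each side as the set optimised it, each molecule on its own. The set assigned the saddle point to this reaction with a trained classifier, and it reports no path followed from it at a DFT level.

The geometry comes next, beginning with the new bond: the optimised saddle point has N2-C1 at 1.50 Å at the transition state. The bond from the cyano carbon to C4 appears as C4-C1 at 1.63 Å. The forecast of 1.90 Å for C4-C1 is 0.27 Å longer than the calculated value. The bond from the tertiary carbon to nitrogen is found as C3-N2 at 2.09 Å. On this second breaking bond, the forecast of 2.30 Å for C3-N2 is 0.21 Å longer than the calculated value.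

The bond orders describe the same picture in another measure. The bond order of C4-C1 at the transition state, 0.75, is larger than that of C3-N2, 0.42. The forming bond appears as N2-C1 with a bond order of 0.86 at the transition state, and the bond between the two future alkene carbons as C3-C4 with a bond order of 1.08. As shares of the change between reactant and products, N2-C1 has made 71% of its change in bond order, and C3-N2 has made 59% of its change in bond order. For the cyano carbon's old bond, C4-C1 has made 28% of its change in bond order. At the transition state, C4-C1 is less advanced than C3-N2. Over all of them, the three forming and breaking bonds have made 52% of their change in bond order on average at the transition state. As to the position of the saddle point, the blind forecast that the transition state would be late does not hold: the saddle point is central.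

The energies close the account. The two products stand against the reactant with a 17.8 kcal/mol reaction energy. For the back reaction the data set has a reverse barrier above the separate products that comes to 50.8 kcal/mol. In the forward direction the calculation gives a barrier above the reactant that comes to 68.6 kcal/mol. The blind forecast of 80.0 kcal/mol for the barrier lies 11.4 kcal/mol over the calculated value.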